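`C[C:6](=[CH2:5])[C:4](C)=[O:7].C1C[CH:3]=[CH:9]O1`

Student: When somebody quotes a barrier for this cycloaddition, how far does the number depend on the level that stands behind it?

Tutor: Begin with the bonds that have to be made and broken. Two bonds form: C5-C9 is a new bond between the methylene end of the enone and the ring carbon next to the ring oxygen, and O7-C3 is a new bond between the carbonyl oxygen and the other alkene carbon. No bond is cut outright. Inside the enone `C[C:6](=[CH2:5])[C:4](C)=[O:7]`, C5-C6 drops to a single bond, C4-O7 drops to a single bond, and C6-C4 rises to a double bond. Inside the cyclic enol ether `C1C[CH:3]=[CH:9]O1`, C9-C3 drops to a single bond. What comes out is `C[C:6]1=[C:4](C)[O:7][C@H:3]2CCO[C@H:9]2[CH2:5]1`, a bicycle in which the old five-membered ring shares an edge with a new six-membered one.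

At the saddle point the reacting atoms C5, C6, C4, O7, C3 and C9 form a ring of six atoms, and the approach is exo. This saddle point and the minima on both sides were optimised at B3LYP-D3(BJ)/def2-SVP; each other level is a single point on those geometries.

Now your question splits in two. What happens to the barrier when only the basis set is exchanged? What happens when both the functional and the basis set are exchanged? Before any energy, the convention: the level is B3LYP-D3(BJ)/def2-SVP in the gas phase and the energies are given in electronic energy, unless something else is named; a barrier is counted from the separated molecules.

Take the exchange of basis set to start with: set against B3LYP-D3(BJ)/def2-SVP, B3LYP-D3(BJ)/6-31G(d)//B3LYP-D3(BJ)/def2-SVP moves the barrier, counted from the separated molecules, by 0.4 kcal/mol, which counts as about the same, both in electronic energy in the gas phase.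

Then comes the other level, where the calculation says that, set against B3LYP-D3(BJ)/def2-SVP, ωB97M-V/def2-TZVP//B3LYP-D3(BJ)/def2-SVP raises the barrier, counted from the separated molecules, by 7.8 kcal/mol, both in electronic energy in the gas phase.

With the shifts in hand, how high is the barrier itself at each of the three levels? Here is the answer for this saddle point: on the geometries optimised at B3LYP-D3(BJ)/def2-SVP, the saddle point's and those of the minima on both sides, the barrier in electronic energy above the separated molecules in the gas phase comes to 21.4 kcal/mol at B3LYP-D3(BJ)/def2-SVP, 21.0 kcal/mol at B3LYP-D3(BJ)/6-31G(d) and 29.2 kcal/mol at ωB97M-V/def2-TZVP.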